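`C[C:6](c1ccccc1)=[N+:1]=[N-:4].C1[CH:9]=[CH:3]1`

The bonds of this cycloaddition change within a ring of five atoms at the transition state: C6, N1 and N4 of the diazo compound `C[C:6](c1ccccc1)=[N+:1]=[N-:4]`, and C9 and C3 of cyclopropene, `C1[CH:9]=[CH:3]1`. C6 carries a methyl group and a phenyl group and is drawn with a double bond to N1, the atom with the formal positive charge; N4, at the end of the chain, has the formal negative charge. C9 and C3 are the two carbon atoms of the double bond in the three-membered ring, and both are joined to the same methylene carbon. Two bonds form: C6-C9 closes at the carbon end of the diazo unit, and N4-C3 closes at its nitrogen end. In the drawn product C6-N1 drops to a single bond, and C9-C3 drops to a single bond as well. The product is a bicycle in which a new five-membered ring shares the C9-C3 edge with the cyclopropane.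

The fork lies in the configuration of the product alone. Both paths make the same two bonds between the same atoms. C6 becomes a stereocentre with four different neighbours, and C9 and C3 become stereocentres too. Path 2 leads to `C[C@@]1(c2ccccc2)N=N[C@H]2C[C@H]21`, written in full as `C[C:6](c1ccccc1)=[N+:1]=[N-:4].C1[CH:9]=[CH:3]1>>C[C@@:6]1(c2ccccc2)[N:1]=[N:4][C@H:3]2C[C@@H:9]12`. Path 1 leads to `C[C@@:6]1(c2ccccc2)[N:1]=[N:4][C@@H:3]2C[C@@H:9]21`, in which C3 and C9 have the opposite configuration relative to C6. Three questions are open. How far have the two new bonds come at each saddle point? How high is each barrier from the common starting point? How do the two products compare in energy?

On the first question a definition is needed: by bond order is meant the Wiberg bond order in the IAO basis, at B3LYP-D3(BJ)/def2-SVP. In the optimised structures, the transition state is early in both paths. For the two new bonds, at the transition state of path 1, C6-C9 and N4-C3 are about equally far along. Set side by side, the two paths are about the same in the mean share of their change in bond order that the two forming bonds have made, the share of its change in bond order that C6-C9 has made, the share of its change in bond order that N4-C3 has made and the synchronicity, all at the transition state.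

For the energies one convention applies throughout: the level is ωB97M-V/def2-TZVP//B3LYP-D3(BJ)/def2-SVP in the gas phase and the energies are given in electronic energy, unless something else is named; a barrier is counted from the separated molecules. According to the calculation, the barrier in electronic energy above the separated molecules at ωB97M-V/def2-TZVP//B3LYP-D3(BJ)/def2-SVP in the gas phase on path 1, 8.5 kcal/mol, and that on path 2, 8.1 kcal/mol, are about the same. The gap between the diastereomeric saddle points is stated separately: the barrier in electronic energy above the separated molecules at ωB97M-V/def2-TZVP//B3LYP-D3(BJ)/def2-SVP in the gas phase of path 2 and that of path 1 lie 0.4 kcal/mol apart, which counts as about the same. The verdict on the fork is that path 2 and path 1 lie too close to name a winner.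

The products are the one place where a difference is resolved. In the computed energies, the reaction energy in electronic energy between the separate, relaxed molecules of the two sides at ωB97M-V/def2-TZVP//B3LYP-D3(BJ)/def2-SVP in the gas phase on path 2, -62.4 kcal/mol, is higher than that on path 1, -64.0 kcal/mol. The remaining point is how the barriers appear when the energy is taken at the level of the geometry itself, where the barrier in electronic energy above the separated molecules at B3LYP-D3(BJ)/def2-SVP in the gas phase on path 1, 5.4 kcal/mol, and that on path 2, 5.2 kcal/mol, are about the same.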